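Question: trace the step `C[Si](C)(C)O[C:5]1=[CH:3][CH2:1][C:6]1=O>>C[Si](C)(C)O[C:5]([CH:3]=[CH2:1])=[C:6]=O` along its path from the reactant end to the product end.

Answer: One bond has to break, C6-C1, and no bond forms between atoms that were apart. In the drawing, C6-C5 rises to a double bond, C3-C1 rises to a double bond, and C5-C3 drops to a single bond. The reactant `C[Si](C)(C)O[C:5]1=[CH:3][CH2:1][C:6]1=O` is a four-membered ring of carbon atoms with a carbonyl group and a ring double bond. C5 and C3 are the two carbons of that double bond. C1 is the methylene carbon, joined to C3 and C6. C6 carries the carbonyl oxygen, and C5 carries the trimethylsilyloxy group, whose oxygen is joined to a silicon atom with three methyl groups. The product `[CH2:1]=[CH:3][C:5](=[C:6]=O)O[Si](C)(C)C` has no ring. In it C5 still carries the trimethylsilyloxy group, C6 is the central carbon of a ketene unit, and C3 and C1 make up a vinyl group on C5.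

The step drawn here, read from left to right, is an electrocyclic ring opening of a cyclobutenone to a vinylketene. The path runs in one stage.

What remains open is how C6-C1 changes along the path, where the transition state lies and how high it stands. Energies enter from here on. The level is B3LYP-D3(BJ)/def2-SVP in the gas phase, the energies are given in electronic energy and a barrier is counted from the minimum at the reactant end of the path, unless something else is named. The bond orders are of Wiberg's kind, in the IAO basis.

Take C6-C1 as the bond to watch. 6% of the way along the stretch of the path in which the bonds change, the electronic energy at B3LYP-D3(BJ)/def2-SVP in the gas phase lies 8.9 kcal/mol above the minimum at the reactant end of the path; C6-C1 measures 1.70 Å (bond order 0.86).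

Where along the stretch does the change in C6-C1 reach its midpoint? C6-C1 is half changed at 53% of the stretch of the path in which the bonds change.

Where does the transition state lie? The transition state is reached at 61% of that stretch.

What do C6 and C1 show at that saddle point? 61% of the way along the stretch of the path in which the bonds change, the electronic energy at B3LYP-D3(BJ)/def2-SVP in the gas phase lies 32.1 kcal/mol above the minimum at the reactant end of the path; C6-C1 measures 2.21 Å (bond order 0.39).

How far has the bond change come there? Judged by how far the bond change has come at the transition state, 62% (under 40% early, over 60% late), the transition state is late; the per cent of the stretch says where it lies on the way, which is another measure.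

How high is the barrier? The calculation puts it at a 32.1 kcal/mol barrier above the minimum at the reactant end of the path, in electronic energy at B3LYP-D3(BJ)/def2-SVP in the gas phase. Beside it stands a 35.3 kcal/mol barrier above the minimum at the reactant end of the path, in electronic energy at ωB97M-V/def2-TZVP//B3LYP-D3(BJ)/def2-SVP in the gas phase.

Then C6-C1 is the bond to read again. 96% of the way along the stretch of the path in which the bonds change, the electronic energy at B3LYP-D3(BJ)/def2-SVP in the gas phase lies 23.6 kcal/mol above the minimum at the reactant end of the path; C6-C1 measures 2.53 Å (bond order 0.12).

The path goes on beyond the point at 96% of that stretch: the energy there is still 9.5 kcal/mol above the minimum at the product end of the path. The step has a reaction energy of 14.1 kcal/mol between the minima at the two ends of the path, in electronic energy at B3LYP-D3(BJ)/def2-SVP in the gas phase.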